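What does this step cost when the molecule has only its own acetate group to do the work? Here is the reaction as drawn: `c1cc2CC(Cc2cc1)[C@H](O)CC[C@@H:7]1[C@@H:4]([O:9][C:3](=[O:6])C)C[C@H]2[C@@H]1C/C(=C/CCCC(O)=O)C2>>C[C:3](=[O:9])[OH:6].C1C(Cc2c1cccc2)[C@H](O)CC[C:7]1[C@@H]2[C@@H](C/C(=C\CCCC(O)=O)C2)C[CH:4]=1`.

Read left to right, the step is a loss of acetic acid from an acetate.

Start with the left side. The acetate is attached through O9 to C4, a carbon of a five-membered ring. C3 is the acetate's central carbon, and O6 is its carbonyl oxygen. C7 is bonded to C4 in the same ring, and it bears H7 and the chain with the free hydroxyl group. The chain with the carboxylic acid group leaves the second five-membered ring through a carbon-carbon double bond, and none of those atoms carries a label.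

Now the bookkeeping. One bond forms, O6-H7. Two bonds break, O9-C4 and C7-H7. The drawing shows three other bonds changing as well: C3-O6 becomes single, while C3-O9 and C4-C7 each rise to a double bond.

What are the lengths on either side? The two bonds that break appear with O9-C4 measuring 1.45 Å in the path's first minimum and C7-H7 at 1.09 Å at the start of the path. On the other side, acetic acid has O6-H7 of length 0.98 Å in the path's last minimum.

How far apart are these atoms in the picture between the two sides? The optimised structure has 1.42 Å for O6-H7 and 2.11 Å for O9-C4 and 1.25 Å for C7-H7 at the transition state.

How much bond is present across each link in that same picture? As a yardstick, GFN2-xTB yielded the bond orders, of Wiberg's kind. The three links that appear or go show a bond order of 0.27 for O6-H7 at the saddle point, a bond order of 0.25 for O9-C4 and a bond order of 0.50 for C7-H7. And the acetate carbon and the ring? The acetate carbon has a bond order of 1.42 for C3-O6 and a bond order of 1.50 for C3-O9, and the ring has a bond order of 1.34 for C4-C7.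

That leaves the price asked for at the top. For the energies, numbers mean gas-phase electronic energy, counted from the minimum at the start of the path. Energies and coordinates are those of OrbMol v2, a neural network potential. The potential was built to copy ωB97M-V/def2-TZVPD. A small network taught on like steps at the potential's target DFT level adjusted the electronic energies and left the geometries unchanged. The calculation puts this step at a barrier that comes to 44.5 kcal/mol. The barrier rests on a single initial conformer.

And what of acetic acid and the new ring alkene on the right? For this pair, the computed figure is a 5.2 kcal/mol reaction energy, from one end of the path to the other, with the products together as one complex. Zero-point energy is missing from the electronic energies, while a hydrogen moves in this step.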